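`C[CH:3]1[C:9](=O)[NH:7][CH:6]1C`

Two bonds have to break: C6-C3 and N7-C9. Nothing new has to form. I start from `C[CH:3]1[C:9](=O)[NH:7][CH:6]1C`, a ring of four atoms: C3, C9, N7 and C6. C9 carries the carbonyl oxygen. N7 carries a hydrogen. C3 and C6 each carry a methyl group and a hydrogen.

I cut the ring across. One piece keeps N7 and C6, and that is `[H]/[N:7]=[CH:6]/C`. The other piece keeps C3 and C9, and that is `C[CH:3]=[C:9]=O`. In the drawn products C6-N7 rises to a double bond. C3-C9 rises to a double bond as well. So the two ring bonds that survive are the ones that take up what the two broken ones give away. The reacting atoms form a ring of four atoms at the transition state.

Now my questions. How many stages does the path have? Where on it does the transition state lie? Which of the two breaking bonds has come further there? How high is the barrier?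

I need conventions to go on. For bonds, the bond orders are of Wiberg's kind, in the IAO basis and the charges are IAO charges. For energies, energies are given in electronic energy at B3LYP-D3(BJ)/def2-SVP in the gas phase, unless something else is named, and a barrier is counted from the minimum at the reactant end of the path.

I begin at the reactant end and look at the two ring bonds that are to break. I want their lengths, their bond orders and the energy. The calculation finds that at 1% of the stretch of the path in which the bonds change the electronic energy at B3LYP-D3(BJ)/def2-SVP in the gas phase is 14.1 kcal/mol above the minimum at the reactant end of the path, with C6-C3 at 1.57 Å (bond order 0.95), N7-C9 at 1.41 Å (1.09).

That is my starting mark. Next I ask about the form of the path as a whole. The path has a single stage.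

One saddle point, then. I want its place. In the calculation, the transition state comes at 72% of the stretch of the path in which the bonds change. Put as a verdict on the bond changes, judged by how far the bond changes have come, the transition state is late.

Now the two bonds against each other at that point. C6-C3 is further along than N7-C9 at the transition state.

I can pin each bond down on its own scale too. For the carbon-carbon bond, C6-C3 reaches half of its change at 60% of the stretch of the path in which the bonds change. For the amide bond, N7-C9 reaches half of its change at 71% of that stretch.

I step just past the saddle point and look at the same two distances again. What is left of the ring there? The computed path shows that at 75% of the stretch of the path in which the bonds change the electronic energy at B3LYP-D3(BJ)/def2-SVP in the gas phase is 69.2 kcal/mol above the minimum at the reactant end of the path, with C6-C3 at 2.62 Å (bond order 0.21), N7-C9 at 1.77 Å (0.50).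

One question remains, the height of the climb. The top of this path corresponds to a 69.4 kcal/mol barrier in electronic energy above the minimum at the reactant end of the path at B3LYP-D3(BJ)/def2-SVP in the gas phase. On the same geometries the second level of theory yields a 72.3 kcal/mol barrier in electronic energy above the minimum at the reactant end of the path at ωB97M-V/def2-TZVP//B3LYP-D3(BJ)/def2-SVP in the gas phase.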